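I start with the drawing: `FC(F)(F)[C@H:4]([CH:2]=[CH2:6])[CH2:8][C:5](C(F)(F)F)=[CH2:7]>>FC(F)(F)/[CH:4]=[CH:2]/[CH2:6][CH2:7][C:5](C(F)(F)F)=[CH2:8]`. A trifluoromethyl group sits on C4, and C4 also carries C2, which is double-bonded to C6. A second trifluoromethyl group sits on C5, which is double-bonded to C7. C8 links C4 to C5. So the chain runs C6, C2, C4, C8, C5, C7. I commit to the bonds now. C4-C8 breaks and C6-C7 forms. C2-C4 rises to a double bond, and so does C8-C5. C6-C2 drops to a single bond, and so does C5-C7. As drawn, from left to right, this step is a Cope rearrangement.

How high should the barrier be? The forecaster reasoned that a trifluoromethyl group would stabilize neither an adjacent radical nor a developing positive charge. It thought that neither group would give useful help. It reasoned that their inductive pull might slightly disfavor the transition state. It expected a barrier close to that of the unsubstituted parent.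

And the energy of the step? The forecaster reasoned that turning a terminal alkene into an internal trans alkene would bring a gain. It thought that a trifluoromethyl group placed directly on an alkene carbon would trim that gain. It expected a downhill step.

Now I turn to the calculation. At the transition state the reacting atoms form a ring of six atoms, a chair. I need a convention before any energy. Unless something else is named, an energy here is an electronic energy at ωB97M-V/def2-TZVP on geometries from B3LYP-D3(BJ)/def2-SVP in the gas phase and a barrier is counted from the reactant at its lowest located minimum. The climb comes out as a 35.6 kcal/mol barrier above the reactant at its lowest located minimum, in electronic energy at ωB97M-V/def2-TZVP//B3LYP-D3(BJ)/def2-SVP in the gas phase. The blind forecast of 33.0 kcal/mol for the barrier in electronic energy above the reactant at its lowest located minimum at ωB97M-V/def2-TZVP//B3LYP-D3(BJ)/def2-SVP in the gas phase turned out 2.6 kcal/mol too low.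

That is the bare electronic energy. I go on to the next kind. With zero-point energy I have a 34.7 kcal/mol barrier above the reactant at its lowest located minimum, in electronic energy with zero-point energy at ωB97M-V/def2-TZVP//B3LYP-D3(BJ)/def2-SVP in the gas phase. Enthalpy comes next, with a 34.1 kcal/mol barrier above the reactant at its lowest located minimum, in enthalpy at ωB97M-V/def2-TZVP//B3LYP-D3(BJ)/def2-SVP in the gas phase. Free energy brings a 36.2 kcal/mol barrier above the reactant at its lowest located minimum, in free energy (harmonic, 1 atm) at ωB97M-V/def2-TZVP//B3LYP-D3(BJ)/def2-SVP in the gas phase.

Now the soft vibrations. The treatment of low modes after Grimme gives each vibration an entropy between that of a harmonic oscillator and that of a free rotor, closer to the rotor the softer the vibration, and it keeps zero-point energy and enthalpy harmonic. This treatment brings a 35.6 kcal/mol barrier above the reactant at its lowest located minimum, in free energy (low modes after Grimme, 1 atm) at ωB97M-V/def2-TZVP//B3LYP-D3(BJ)/def2-SVP in the gas phase.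

The standard state is my last switch. The harmonic treatment then stands at a 36.2 kcal/mol barrier above the reactant at its lowest located minimum, in free energy (harmonic, 1 M) at ωB97M-V/def2-TZVP//B3LYP-D3(BJ)/def2-SVP in the gas phase. The treatment after Grimme stands at a 35.6 kcal/mol barrier above the reactant at its lowest located minimum, in free energy (low modes after Grimme, 1 M) at ωB97M-V/def2-TZVP//B3LYP-D3(BJ)/def2-SVP in the gas phase.

From where do I count? The minimum at the reactant end of the path is a starting point of its own. From there I have a 35.6 kcal/mol barrier above the minimum at the reactant end of the path, in electronic energy at ωB97M-V/def2-TZVP//B3LYP-D3(BJ)/def2-SVP in the gas phase.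

Where does the step lead? The path ends with a reaction energy of 0.3 kcal/mol between the minima at the two ends of the path, in electronic energy at ωB97M-V/def2-TZVP//B3LYP-D3(BJ)/def2-SVP in the gas phase. The geometry method has a reaction energy of 0.1 kcal/mol between the minima at the two ends of the path, in electronic energy at B3LYP-D3(BJ)/def2-SVP in the gas phase. I also have a reaction energy of 0.3 kcal/mol between the reactant and the product, each at its lowest located minimum, in electronic energy at ωB97M-V/def2-TZVP//B3LYP-D3(BJ)/def2-SVP in the gas phase. On the energy of the step, the blind forecast of -5.0 kcal/mol for the reaction energy in electronic energy between the reactant and the product, each at its lowest located minimum at ωB97M-V/def2-TZVP//B3LYP-D3(BJ)/def2-SVP in the gas phase turned out 5.3 kcal/mol too low.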